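`C/[CH:3]=[CH:7]/[CH2:8][SiH2:1]c1ccccc1`

Si1-C3 has to form and Si1-C8 has to break in `C/[CH:3]=[CH:7]/[CH2:8][SiH2:1]c1ccccc1>>C[C@H:3]([CH:7]=[CH2:8])[SiH2:1]c1ccccc1`. The step drawn here, read from left to right, is a 1,3-silyl shift of an allylsilane. I start with the left side. Si1 carries a phenyl ring and two hydrogens, and it sits on the methylene carbon C8. C8 is joined to C7, C7 is double-bonded to C3, and C3 carries a methyl group. Now the right side. Si1 sits on C3, and C3 holds Si1, the methyl group and C7. So C8-C7 rises to a double bond and C7-C3 drops to a single bond. Silicon has moved from one end of the three-carbon chain to the other. The phenyl ring stays on Si1 throughout the drawing.

I have a list of questions. How long are the two silicon-carbon bonds at the saddle point? How far has each one come? Where does charge go? How high is the climb, and where does the step end? I take them in that order.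

Lengths come first. The optimised structure has lengths of 2.30 Å for Si1-C3 and 2.34 Å for Si1-C8 at the transition state. For scale, I set beside them Si1-C8 at 1.90 Å at the reactant end of the path and Si1-C3 at 1.91 Å at the product end of the path.

Now for progress. Bond orders are Wiberg bond orders in the IAO basis and charges are IAO charges, at B3LYP-D3(BJ)/def2-SVP. I look at each bond in turn. Si1-C8 has made 72% of its change in bond order at the transition state, and Si1-C3 has made 30% of its change in bond order. Which of the two has moved further? Si1-C8 is further along than Si1-C3 at the transition state. I place the saddle point next. On average the two forming and breaking bonds stand at 51% of their change in bond order at the transition state, and the transition state is central. The chain needs checking too. Its two carbon-carbon bonds show a C8-C7 bond order of 1.28 at the transition state and a C7-C3 bond order of 1.29. I also want the overall shape of the path. Along the path the bonds change in one stage.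

What does the travelling silicon do to the charges? I pair each atom with itself. The calculation has Si1 with a charge of 0.78 e at the reactant end of the path and Si1 with a charge of 0.86 e at the transition state. At the receiving carbon I find C3 with a charge of -0.14 e at the reactant end of the path and C3 with a charge of -0.26 e at the transition state.

The height comes next. Unless something else is named, an energy here is a free energy (harmonic, 1 atm) at ωB97X-D/def2-SVP on geometries from B3LYP-D3(BJ)/def2-SVP in the gas phase, and a barrier is counted from the reactant at its lowest located minimum. The climb comes out as a barrier of 49.8 kcal/mol in free energy (harmonic, 1 atm) above the reactant at its lowest located minimum at ωB97X-D/def2-SVP//B3LYP-D3(BJ)/def2-SVP in the gas phase. Where does the step end? I close the step with a 4.2 kcal/mol reaction energy in free energy (harmonic, 1 atm) between the separate, relaxed molecules of the two sides at ωB97X-D/def2-SVP//B3LYP-D3(BJ)/def2-SVP in the gas phase.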